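In which two orientations can diazomethane, `[CH2:9]=[N+:2]=[N-:5]`, add across the ring double bond of `COC(OC)[C:8]1=[CH:7]CCC1`, how high are the two barriers, and what separates the two transition states?

Start with the alkene. Its double bond joins C8 and C7 inside a five-membered ring. C8 carries the dimethoxymethyl group and a ring methylene, while C7 carries a hydrogen and a ring methylene. The carbon of the dimethoxymethyl group holds two methoxy groups and stands directly on C8. In the dipole, C9 is the methylene end, N2 the central nitrogen and N5 the terminal nitrogen.

Both ends of the dipole must bond to the alkene, and on either path the reacting atoms form a ring of five atoms at the transition state. One orientation is `[CH2:9]=[N+:2]=[N-:5].COC(OC)[C:8]1=[CH:7]CCC1>>COC(OC)[C@@:8]12CCC[C@@H:7]1[CH2:9][N:2]=[N:5]2`. Here C9-C7 forms and N5-C8 forms; this is the dimethoxymethyl-bearing carbon at nitrogen path. The other orientation is `[CH2:9]=[N+:2]=[N-:5].COC(OC)[C:8]1=[CH:7]CCC1>>COC(OC)[C@:8]12CCC[C@H:7]1[N:5]=[N:2][CH2:9]2`. Here C9-C8 forms and N5-C7 forms; this is the dimethoxymethyl-bearing carbon at carbon path. On both, C9-N2 drops to a single bond and C7-C8 drops to a single bond.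

The forecaster reasoned that the dimethoxymethyl group would not conjugate with the double bond and would act as a mild inductive acceptor. It reasoned that C9 would be the nucleophilic end of the dipole and would seek the alkene carbon that was less encumbered and had the larger coefficient in the empty orbital. The forecaster judged that the group on C8 would push that coefficient onto C7. The forecaster thought that N5 should close onto C8 at small penalty since nitrogen would bring no substituents of its own. The forecaster argued that C9 and its two hydrogens would pay a penalty on approaching C8 in the other orientation. The forecaster expected that the dimethoxymethyl-bearing carbon at nitrogen path would have the lower barrier, and it guessed a figure for the gap.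

Here the level is ωB97M-V/def2-TZVP//B3LYP-D3(BJ)/def2-SVP in the gas phase, energies are told in electronic energy and a barrier is measured from the separated molecules, save where something else is named. The blind forecast that the dimethoxymethyl-bearing carbon at nitrogen path would have the lower barrier holds: the barrier in electronic energy above the separated molecules at ωB97M-V/def2-TZVP//B3LYP-D3(BJ)/def2-SVP in the gas phase on the dimethoxymethyl-bearing carbon at carbon path, 15.6 kcal/mol, is higher than that on the dimethoxymethyl-bearing carbon at nitrogen path, 14.3 kcal/mol. As for the size of the gap, the blind forecast of 3.0 kcal/mol for the gap by which the dimethoxymethyl-bearing carbon at nitrogen path would lie below the other, both barriers taken in electronic energy above the separated molecules at ωB97M-V/def2-TZVP//B3LYP-D3(BJ)/def2-SVP in the gas phase, came out 1.7 kcal/mol too large, which counts as a hit.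

On the fork itself, the dimethoxymethyl-bearing carbon at nitrogen path is favoured over the dimethoxymethyl-bearing carbon at carbon path, of the paths computed. As a single figure, the barrier in electronic energy above the separated molecules at ωB97M-V/def2-TZVP//B3LYP-D3(BJ)/def2-SVP in the gas phase of the dimethoxymethyl-bearing carbon at nitrogen path lies 1.3 kcal/mol below that of the dimethoxymethyl-bearing carbon at carbon path.

The next question is what separates the two transition states, and for that the bonds and charges there are needed. By bond order is meant the Wiberg bond order in the IAO basis, by charge the IAO charge, at B3LYP-D3(BJ)/def2-SVP. On position along the path, the transition state is early in both paths. The two paths are about the same in the mean share of their change in bond order that the two forming bonds have made, the charge on C9 and the charge on N5, all at the transition state.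

The balance between the two forming bonds on each path comes next. The synchronicity at the transition state of the dimethoxymethyl-bearing carbon at carbon path, 0.93, is larger than that at the transition state of the dimethoxymethyl-bearing carbon at nitrogen path, 0.87. Bond by bond, C9-C8 and N5-C7 are about equally far along at the transition state of the dimethoxymethyl-bearing carbon at carbon path.

The alkene carbons are next. The calculation places -0.05 e on C8 at the transition state of the dimethoxymethyl-bearing carbon at nitrogen path and -0.14 e on C7. The same two atoms show -0.04 e on C8 at the transition state of the dimethoxymethyl-bearing carbon at carbon path and -0.16 e on C7.

Now the two products, each with a new five-membered ring fused to the old one and a nitrogen-nitrogen double bond. The reaction energy in electronic energy between the separate, relaxed molecules of the two sides at ωB97M-V/def2-TZVP//B3LYP-D3(BJ)/def2-SVP in the gas phase on the dimethoxymethyl-bearing carbon at nitrogen path, -42.7 kcal/mol, is lower than that on the dimethoxymethyl-bearing carbon at carbon path, -40.4 kcal/mol.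

A second pair of barriers stands beside these: the barrier in electronic energy above the separated molecules at B3LYP-D3(BJ)/def2-SVP in the gas phase on the dimethoxymethyl-bearing carbon at carbon path, 11.5 kcal/mol, is higher than that on the dimethoxymethyl-bearing carbon at nitrogen path, 10.3 kcal/mol.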